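Look at the reaction as drawn, `CCC/[CH:2]=[CH:6]/[CH2:3][O:7][C:8](N(C)C)=[S:9]>>CCC[C@@H:2]([CH:6]=[CH2:3])[S:9][C:8](N(C)C)=[O:7]`, and tell me what has to be made and broken: S9-C2 has to form and O7-C3 has to break. What else changes in the drawing? C8-O7 rises to a double bond, S9-C8 drops to a single bond, C3-C6 rises to a double bond and C6-C2 drops to a single bond. Where is the propyl chain? It stands on C2, the carbon that takes up the sulfur, and the dimethylamino group stays on C8. As drawn, from left to right, this step is a [3,3] rearrangement of an O-allylic thiono compound to the S-allylic thiolo compound, drawn as one step. At the saddle point the reacting atoms form a ring of six atoms, a chair.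

The saddle point and the minima on both sides were optimised at B3LYP-D3(BJ)/def2-SVP, and every other level here is a single point on those geometries. So what is open? How high is the barrier at each level? How far does each level stand from the geometry's own? And what becomes of the reaction energy? For everything that comes next, the level is B3LYP-D3(BJ)/def2-SVP in the gas phase, the energies are given in electronic energy and a barrier is counted from the reactant at its lowest located minimum, unless something else is named.

Take the shifts now, one functional after another and one basis set after another. Begin with a new functional on the same basis set. With B3LYP-D3(BJ)/def2-SVP as the reference, PBE0-D3(BJ)/def2-SVP//B3LYP-D3(BJ)/def2-SVP gives a barrier, counted from the reactant at its lowest located minimum, that is 3.1 kcal/mol higher, in electronic energy in the gas phase. Now keep that functional and change the basis set: with B3LYP-D3(BJ)/def2-SVP as the reference, PBE0-D3(BJ)/def2-TZVP//B3LYP-D3(BJ)/def2-SVP gives a barrier, counted from the reactant at its lowest located minimum, that is 1.4 kcal/mol higher, in electronic energy in the gas phase. Two levels remain, each with a functional of its own, and they share one basis set. What does the first of them do? With B3LYP-D3(BJ)/def2-SVP as the reference, M06-2X/6-311+G(d,p)//B3LYP-D3(BJ)/def2-SVP gives a barrier, counted from the reactant at its lowest located minimum, that is 5.4 kcal/mol higher, in electronic energy in the gas phase. And the second? With B3LYP-D3(BJ)/def2-SVP as the reference, ωB97X-D/6-311+G(d,p)//B3LYP-D3(BJ)/def2-SVP gives a barrier, counted from the reactant at its lowest located minimum, that is 4.0 kcal/mol higher, in electronic energy in the gas phase.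

Now for the barriers themselves, in the same sequence, opening with the reference. The calculation gives a barrier of 26.4 kcal/mol at B3LYP-D3(BJ)/def2-SVP in the gas phase, in electronic energy, above the reactant at its lowest located minimum. Next comes a barrier of 29.5 kcal/mol at PBE0-D3(BJ)/def2-SVP//B3LYP-D3(BJ)/def2-SVP in the gas phase, in electronic energy, above the reactant at its lowest located minimum. You then have a barrier of 27.8 kcal/mol at PBE0-D3(BJ)/def2-TZVP//B3LYP-D3(BJ)/def2-SVP in the gas phase, in electronic energy, above the reactant at its lowest located minimum. The next single point yields a barrier of 31.8 kcal/mol at M06-2X/6-311+G(d,p)//B3LYP-D3(BJ)/def2-SVP in the gas phase, in electronic energy, above the reactant at its lowest located minimum. The last single point yields a barrier of 30.4 kcal/mol at ωB97X-D/6-311+G(d,p)//B3LYP-D3(BJ)/def2-SVP in the gas phase, in electronic energy, above the reactant at its lowest located minimum.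

One question is left: what lies between the two ends of the path, the reactant and the product? You start from a reaction energy of -10.1 kcal/mol at B3LYP-D3(BJ)/def2-SVP in the gas phase, in electronic energy, between the reactant and the product, each at its lowest located minimum. Beside it stands a reaction energy of -10.2 kcal/mol at PBE0-D3(BJ)/def2-SVP//B3LYP-D3(BJ)/def2-SVP in the gas phase, in electronic energy, between the reactant and the product, each at its lowest located minimum. Then you read a reaction energy of -12.3 kcal/mol at PBE0-D3(BJ)/def2-TZVP//B3LYP-D3(BJ)/def2-SVP in the gas phase, in electronic energy, between the reactant and the product, each at its lowest located minimum. You also have a reaction energy of -10.1 kcal/mol at M06-2X/6-311+G(d,p)//B3LYP-D3(BJ)/def2-SVP in the gas phase, in electronic energy, between the reactant and the product, each at its lowest located minimum. The last one is a reaction energy of -11.7 kcal/mol at ωB97X-D/6-311+G(d,p)//B3LYP-D3(BJ)/def2-SVP in the gas phase, in electronic energy, between the reactant and the product, each at its lowest located minimum.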